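Take the drawing and read off which groups sit on the reacting atoms: `[H]/N=[CH:2]/[N:8](N)[CH:3]=O>>O=[CH2:3].N=[C:2]=[N:8]N`. In this step a carbon-hydrogen bond forms, a carbon-hydrogen bond breaks, a carbon-nitrogen bond breaks and a carbon-nitrogen single bond becomes a double bond; the steps of its class, steps that start from one molecule, taken from two public data sets and computed anew, all share this pattern of bonds between the same elements. The class takes in which changing bonds share an atom and leaves out all else in a structure; in size the members go up to 10 non-hydrogen atoms. What do you see at the reacting atoms? The reactant is one open-chain molecule built around N8, a nitrogen with three neighbours: an amino group, the carbon C2 and the carbon C3. C3 is a formyl carbon, with a double bond to oxygen and one hydrogen of its own. C2 carries a double bond to an imine nitrogen, which holds a hydrogen, and it carries the hydrogen H2 as well. Which bonds change? C2-H2 breaks and C3-H2 forms, so H2 passes from C2 to C3. In the same step N8-C3 breaks, and N8-C2 rises to a double bond. At the saddle point the reacting atoms C2, H2, C3 and N8 form a ring of four atoms. And what is new at the end? You now have two molecules: formaldehyde, with two hydrogens on C3, and a chain in which C2 bears two double bonds, one to the imine nitrogen and one to N8.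

In this class one molecule passes through the saddle point; its barriers here are measured from the minimum at the reactant end of the path, at B3LYP-D3(BJ)/def2-SVP, gas phase, on that level's own geometries and harmonic frequencies. To the electronic barrier is added the change in zero-point energy, the energy that a molecule's vibrations keep even at absolute zero. -4.8 kcal/mol: that is the correction of this step, whose barrier is 80.0 kcal/mol in electronic energy and 75.2 kcal/mol with zero-point energy. Four in five of 83 counted steps of the class show a correction from -5.1 kcal/mol to -3.6 kcal/mol, median -4.1 kcal/mol; this step's correction lies inside that range. A margin of 1.0 kcal/mol around the electronic barrier less 4.1 kcal/mol took in at least four in five of these steps: keep it for a further step. 80.0 kcal/mol less 4.1 kcal/mol leaves 75.9 kcal/mol; computed: 75.2 kcal/mol; the gap, 0.7 kcal/mol, lies inside the margin.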